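Read the bonds off the drawn reaction, `C/[C:2](CC#N)=[S+:1]\[O-:7].N#C[C:9]#[C:8]C#N>>C[C@:2]1(CC#N)[S:1][O:7][C:8](C#N)=[C:9]1C#N`: C2-C9 and O7-C8 have to be made, and no bond has to be broken outright. C2-S1 drops to a single bond, and C9-C8 drops to a double bond.

The sulfine `C/[C:2](CC#N)=[S+:1]\[O-:7]` carries three of the reacting atoms in a row: C2, then S1, then O7. C2 holds a methyl group and a cyanomethyl group and is joined to S1 by a double bond. S1 bears a formal positive charge and O7 a formal negative charge. The alkyne `N#C[C:9]#[C:8]C#N` has C8 and C9 joined by a triple bond, and each of these two carbons bears one cyano group. As drawn, the two alkyne carbons differ by their labels alone.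

Now take the two ends of the row. C2 joins C9 and O7 joins C8, and S1 stays in the middle. The product `C[C@:2]1(CC#N)[S:1][O:7][C:8](C#N)=[C:9]1C#N` holds a ring of five atoms: C2, S1, O7, C8, C9 and back to C2. C2 now has four different neighbours, namely the methyl group, the cyanomethyl group, S1 and C9, and the product is drawn with a defined configuration at this centre. C8 holds O7 and a cyano group, C9 holds C2 and a cyano group, and the double bond of the ring joins these two carbons. The formal charges on S1 and O7 are gone in the product as drawn. All three cyano groups and the methyl group come through untouched, and no atom leaves: the product is the two reactants joined. C2-C9 and O7-C8 form in the same step. At the saddle point of this step the reacting atoms S1, C2, C9, C8 and O7 form a ring of five atoms.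

Each number in a solvent rests on single points at the gas-phase geometries, in electronic energy at B3LYP-D3(BJ)/def2-SVP, and is set against the gas phase; the barrier is counted from the complex of the two partners; up to 0.5 kcal/mol counts as about the same. The calculation gives a barrier of 18.0 kcal/mol in the gas phase for this step. The conductor-like model lowers the barrier by 0.9 kcal/mol in acetonitrile and lowers it by 0.5 kcal/mol in toluene: the second counts as about the same as in the gas phase. SMD lowers the barrier by 1.0 kcal/mol in acetonitrile and lowers it by 0.3 kcal/mol in toluene: the second counts as about the same as in the gas phase. The conductor-like model and SMD lie within 0.5 kcal/mol of each other in the barrier, for each solvent. Charges are IAO charges. The labelled atoms are S1, C2 and O7 of the sulfine and C8 and C9 of the alkyne; at them C2-C9 and O7-C8 form, C2-S1 drops to a single bond and C9-C8 drops to a double bond, while S1-O7 is drawn single on both sides of the arrow. The labelled atoms bear 0.35 e less charge, whatever its sign, at the transition state than at the reactant end of the path. Take 100 steps computed alike whose labelled atoms bear over 0.10 e less charge, signs aside, at the transition state: acetonitrile in the conductor-like model lowers the barrier in 31 of them, leaves it about the same in 36 and raises it in 33; this step is among the 31 with the lower barrier; in SMD acetonitrile lowers this step's barrier.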